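What sits on and next to the reacting atoms in `c1cc(C2CC2)c[c:5]([N+:2]#[C-:3])c1>>c1cc(C2CC2)c[c:5]([C:3]#[N:2])c1`? C5 is a carbon of a benzene ring. Its two ring neighbours each carry a hydrogen atom, and C5 itself carries the isocyano group through N2. That group has two atoms: N2, bonded to C5, and C3, bonded to N2 by a triple bond and to nothing else.

The step drawn here, read from left to right, is a rearrangement of an isocyanide to a nitrile.

Where does the other substituent stand? A cyclopropyl group sits on the benzene ring, with one ring carbon between its point of attachment and C5. This group is a three-membered ring of carbon atoms. Its bonds are the same on both sides of the arrow.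

What charges does the reactant carry as drawn? N2 bears a formal positive charge and C3 a formal negative charge, and the molecule as a whole is neutral.

Which bonds change? One bond breaks and one forms, and both of them involve C5. C5-N2 breaks and C5-C3 forms. N2 and C3 stay bonded to each other, drawn with a triple bond on both sides of the arrow. No hydrogen atom moves, and the other ring carbons keep their substituents.

What is new in the product? C5 now bears C3 through the new bond C5-C3, and C3 bears N2, which has no other neighbour: this is the cyano group. Neither atom carries a formal charge any more.

On geometries from B3LYP-D3(BJ)/def2-SVP throughout: electronic energies in the gas phase, with barriers from the reactant at its lowest located minimum.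

Between B3LYP/def2-SVP and B3LYP-D3(BJ)/def2-SVP this step's barrier moves by +0.2 kcal/mol: from 41.9 kcal/mol to 42.1 kcal/mol. The class's own record, 192 steps computed alike: a median move of +0.2 kcal/mol, eight of ten from -0.1 kcal/mol to +0.4 kcal/mol: this step lies inside that span. A small median move, +0.2 kcal/mol: on a next step of this class computed alike allow for 0.3 kcal/mol around the barrier at B3LYP/def2-SVP with the median added: so near the sum came to the barrier at B3LYP-D3(BJ)/def2-SVP in eight of ten or more of these steps. On this step itself 41.9 kcal/mol with the median added gives 42.1 kcal/mol, 0.0 kcal/mol from the 42.1 kcal/mol at B3LYP-D3(BJ)/def2-SVP: within that allowance.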